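The reaction as drawn is `CC(C)/[CH:7]=[S+:3]/[O-:8].CN(C)C(=O)[CH:5]=[CH2:6]>>CC(C)[C@H:7]1[S:3][O:8][C@H:5](C(=O)N(C)C)[CH2:6]1`. On the dipole, C7 carries an isopropyl group and a double bond to S3, and S3 holds O8. On the alkene, C6 is a bare methylene end and C5 carries a dimethylcarbamoyl group. The other member is `CC(C)/[CH:7]=[S+:3]/[O-:8].c1cc([CH:5]=[CH2:6])co1>>CC(C)[C@H:7]1[S:3][O:8][C@H:5](c2ccoc2)[CH2:6]1`, with a 3-furyl ring on C5 and everything else as before.

Where does the change sit? It stands on C5, an atom of the new bond O8-C5. The other new bond is C7-C6, one atom further from the group. The two new bonds close a ring of five atoms. C7-S3 drops to a single bond, and C6-C5 drops to a single bond as well.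

What might the group do to the barrier? The forecaster reasoned that C7 would be the nucleophilic end of the dipole. It reasoned that the carbonyl on C5 would lower the empty orbital of the alkene and spread the charge arriving at C5. The forecaster thought the 3-furyl ring would do little for that orbital. The forecaster expected the dimethylcarbamoyl member to have the lower barrier and guessed a size for the gap.

The level is ωB97M-V/def2-TZVP//B3LYP-D3(BJ)/def2-SVP in the gas phase and the energies are given in electronic energy, unless something else is named; a barrier is counted from the separated molecules. Each member's transition state is the exo one; the endo paths are not compared here. The blind forecast that the dimethylcarbamoyl member would have the lower barrier holds: the barrier in electronic energy above the separated molecules at ωB97M-V/def2-TZVP//B3LYP-D3(BJ)/def2-SVP in the gas phase for the 3-furyl member, 18.4 kcal/mol, is higher than that for the dimethylcarbamoyl member, 13.4 kcal/mol. On the size of the difference, the blind forecast of 2.5 kcal/mol for the gap by which the dimethylcarbamoyl member would lie below the other, both barriers taken in electronic energy above the separated molecules at ωB97M-V/def2-TZVP//B3LYP-D3(BJ)/def2-SVP in the gas phase, came out 2.5 kcal/mol too small.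

How far apart do the two barriers stand? In the calculation, the barrier in electronic energy above the separated molecules at ωB97M-V/def2-TZVP//B3LYP-D3(BJ)/def2-SVP in the gas phase of the 3-furyl member lies 5.0 kcal/mol above that of the dimethylcarbamoyl member.

What happens at each saddle point? Bond orders are Wiberg bond orders in the IAO basis, at B3LYP-D3(BJ)/def2-SVP. The two bonds to ask about are O8-C5, on the carbon bearing the varied group, and C7-C6. C7-C6 is further along than O8-C5 at the transition state of the dimethylcarbamoyl member, and C7-C6 is further along than O8-C5 at the transition state of the 3-furyl member. The two members are about the same in the mean share of their change in bond order that the two forming bonds have made, the share of its change in bond order that C7-C6 has made and the share of its change in bond order that O8-C5 has made, all at the transition state. The transition state is early in both members.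

How evenly do the two bonds change? The synchronicity at the transition state of the dimethylcarbamoyl member, 0.74, is larger than that at the transition state of the 3-furyl member, 0.68.

Where does the step end? The reaction energy in electronic energy between the separate, relaxed molecules of the two sides at ωB97M-V/def2-TZVP//B3LYP-D3(BJ)/def2-SVP in the gas phase for the 3-furyl member, -33.6 kcal/mol, is higher than that for the dimethylcarbamoyl member, -38.2 kcal/mol.

Finally, the barrier in electronic energy above the separated molecules at B3LYP-D3(BJ)/def2-SVP in the gas phase for the dimethylcarbamoyl member, 1.2 kcal/mol, is lower than that for the 3-furyl member, 6.9 kcal/mol.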